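`C[C:5]#[N+:3][CH2-:2].C[C:6](Oc1ccccc1)=[CH2:8]>>C[C:5]1=[N:3][CH2:2][CH2:8][C@:6]1(C)Oc1ccccc1`

`C[C:5]#[N+:3][CH2-:2].COC(=O)C[C:6](C)=[CH2:8]>>COC(=O)C[C@@:6]1(C)[C:5](C)=[N:3][CH2:2][CH2:8]1`

The two reactions shown share their class: either one, taken from left to right as drawn, is a 1,3-dipolar cycloaddition of a nitrile ylide to an alkene.

Both reactions start from the same nitrile ylide: C5, which bears a methyl group, is triply bonded to the positively charged nitrogen N3, and N3 carries the negatively charged methylene C2. Its partner on the left-hand side is an alkene in each case, with a bare methylene end, C8, doubly bonded to C6. C6 carries a methyl group and one further group. On the right-hand side stands a single neutral molecule with a five-membered ring that contains one nitrogen. Two bonds are new in both reactions, C5-C6 and C2-C8, and C6-C8 drops to a single bond. The carbon-nitrogen triple bond of the ylide is a double bond on the right-hand side, and the formal charges are gone. The one group that is changed is the further group on C6. In the phenoxy member it is a benzene ring bound through oxygen; in the (methoxycarbonyl)methyl member it is a methylene carrying a methyl ester. On both sides of both members this group sits directly on C6: an alkene carbon on the left-hand side, a ring carbon on the right-hand side.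

One definition serves both members: right-hand side less left-hand side, taken between the separate, relaxed molecules of the two sides; the four reaction energies are electronic energies, computed for the gas phase; which member has the lower, that is the more negative, reaction energy is said only for differences above 1.0 kcal/mol; at neither level is a structure relaxed again: reactants and products stand as optimised at B3LYP-D3(BJ)/def2-SVP.

For the reaction energy at B3LYP/def2-SVP the calculation returns -59.2 kcal/mol for the phenoxy member and -61.8 kcal/mol for the (methoxycarbonyl)methyl member: the (methoxycarbonyl)methyl member is lower in reaction energy by 2.6 kcal/mol.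

Taken at B3LYP-D3(BJ)/def2-SVP, the reaction energy is -68.6 kcal/mol in the phenoxy member's case and -71.1 kcal/mol in the (methoxycarbonyl)methyl member's: a difference of 2.5 kcal/mol, and the (methoxycarbonyl)methyl member lies lower.

Run the (methoxycarbonyl)methyl member's reaction forwards and the phenoxy member's backwards, on paper: the energy of that exchange is the (methoxycarbonyl)methyl member's reaction energy less the phenoxy member's.

The step from B3LYP/def2-SVP to B3LYP-D3(BJ)/def2-SVP changes the reaction energy of the phenoxy member by -9.4 kcal/mol and that of the (methoxycarbonyl)methyl member by -9.3 kcal/mol; the difference reads -2.6 kcal/mol at B3LYP/def2-SVP and -2.5 kcal/mol at B3LYP-D3(BJ)/def2-SVP and so changes by 0.1 kcal/mol.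

For this class the count runs over 328 pairs, which draw on 315 reactions: by size, reaction energies shift by 7.4 kcal/mol in the median and differences change by 0.7 kcal/mol; eight in ten differences change by no more than 1.3 kcal/mol; for the 192 pairs that can be ranked at B3LYP/def2-SVP, the ranking at B3LYP-D3(BJ)/def2-SVP is the same in 170, reversed in 2 and too close to call in 20; this pair is one of the pairs counted for the class.

For one more pair from the class, take the difference at B3LYP-D3(BJ)/def2-SVP to be its value at B3LYP/def2-SVP: within 1.3 kcal/mol of that value eight times out of ten; of the 192 ranked pairs the ranking survives in 170; single reaction energies are shifted at least twice as much, 7.4 kcal/mol against 0.7 kcal/mol in the median; the 1.3 kcal/mol reflects how the differences scatter, not how accurate either level is.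

The rule, applied to this pair, misses by 0.1 kcal/mol, within the 1.3 kcal/mol allowed; and the (methoxycarbonyl)methyl member keeps the lower reaction energy from B3LYP/def2-SVP to B3LYP-D3(BJ)/def2-SVP.

How often such an estimate holds was counted on some computed cases of the class; for further cases it may hold less often.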